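At the reactant end of the path stand the two partners, `C/[N:7]=[N+:1](\C)[N-:5]C(C)=O` and `[CH2:2]=[CH:4]C(=O)OC`. The first holds a chain of three nitrogen atoms. N5 at one end carries an acetyl group and the formal negative charge; N1 in the middle carries a methyl group and the formal positive charge; N7 at the other end carries a methyl group and is joined to N1 by a double bond. The second partner holds a carbon-carbon double bond between C4, which bears the ester group, and C2, a methylene end. The product, `COC(=O)[C@@H:4]1[CH2:2][N:7](C)[N:1](C)[N:5]1C(C)=O`, has a five-membered ring in which C4 is bonded to N5 and C2 is bonded to N7. The ester group stays on C4, the acetyl group on N5, and the methyl groups on N1 and N7.

Reading the drawn structures, two bonds form, N7-C2 and N5-C4. N7-N1 drops to a single bond, and C2-C4 drops to a single bond. The transition state of this step is exo, with the ester carbonyl group s-trans to the C2-C4 double bond, and its reacting atoms form a ring of five atoms. What remains open can be put as questions. Where on the path does the transition state lie, and how high is it? Do the two new bonds change together or one after the other? In how many stages does the path run?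

The places to watch are the gaps between the atoms that become bonded, each with its bond order beside it. Here, bond orders are Wiberg bond orders in the IAO basis. For the energy profile, energies are given in electronic energy at B3LYP-D3(BJ)/def2-SVP in the gas phase, unless something else is named, and a barrier is counted from the complex of the two partners. Consider the two gaps on the climb. On this stretch, 26% into the stretch of the path in which the bonds change, the electronic energy at B3LYP-D3(BJ)/def2-SVP in the gas phase stands at 9.0 kcal/mol above the complex of the two partners; N7-C2 is 2.35 Å long (bond order 0.15), N5-C4 is 2.49 Å long (0.11).

Next to look at is the summit of the path. Along the stretch, the transition state comes at 50% of the stretch of the path in which the bonds change. The climb to this saddle point comes out as a barrier of 13.6 kcal/mol in electronic energy above the complex of the two partners at B3LYP-D3(BJ)/def2-SVP in the gas phase. The same geometry carries a barrier of 17.8 kcal/mol in electronic energy above the complex of the two partners at ωB97M-V/def2-TZVP//B3LYP-D3(BJ)/def2-SVP in the gas phase.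

How far have the bond changes come at the summit? In the calculation, judged by how far the bond changes have come, the transition state is early. Comparing the two new bonds at that geometry, at the transition state, N5-C4 is less advanced than N7-C2. The question of sequence can now be followed bond by bond along the whole stretch. For the two new bonds, N7-C2 reaches half of its change at 51% of the stretch of the path in which the bonds change, and N5-C4 reaches half of its change at 69% of that stretch. As for the shape of the profile, the path runs in one stage.

The last place to inspect is the new ring close to the product end of the stretch. There, 97% into the stretch of the path in which the bonds change, the electronic energy at B3LYP-D3(BJ)/def2-SVP in the gas phase stands at 12.2 kcal/mol below the complex of the two partners; N7-C2 is 1.47 Å long (bond order 0.98), N5-C4 is 1.64 Å long (0.87).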